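`CC[C@@:9]1(c2cc(F)cc(F)c2)[CH2:7][C:4](=O)[O:1]1>>CC[C:9](c1cc(F)cc(F)c1)=[CH2:7].O=[C:4]=[O:1]`

`CC[C@@:9]1(c2ccc(Br)cc2)[CH2:7][C:4](=O)[O:1]1>>CC[C:9](c1ccc(Br)cc1)=[CH2:7].O=[C:4]=[O:1]`

Read from left to right, both reactions drawn here are of one class: each is a loss of carbon dioxide from a beta-lactone ([2+2] cycloreversion to an alkene).

Same in both: the core and what happens to it. Each reactant is a beta-lactone, a four-membered ring holding one carbonyl group. Going round the ring: O1 is bonded to the carbonyl carbon C4, C4 to the methylene carbon C7, C7 to the quaternary carbon C9, and C9 back to O1. C9 also carries an ethyl group and an aryl ring. Two ring bonds break, C7-C4 and C9-O1, and the ring comes apart into two molecules. No bond forms between atoms that were apart in the reactant. The two ring bonds that remain are C7-C9 and O1-C4, and each rises to a double bond. So C7 and C9 become the alkene carbons, and C4 leaves with O1 and its carbonyl oxygen as carbon dioxide. The alkene has a methylene end at C7, and C9 keeps the ethyl group and the aryl ring.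

The one change is that aryl ring. In the 3,5-difluorophenyl member it is a phenyl ring with fluorine on both meta positions; in the 4-bromophenyl member it is a phenyl ring with bromine at the para position. In each member the ring is bonded straight to C9, the atom whose bond to O1 breaks. The halogens stand on the aryl ring, away from the lactone ring.

For either member a barrier is the height above the reactant at its lowest located minimum; at 1.0 kcal/mol or less a gap counts as too close to call; all barriers here come from one level, B3LYP-D3(BJ)/def2-SVP, in the gas phase; each structure is optimised at B3LYP-D3(BJ)/def2-SVP, and the harmonic frequencies are computed on it at the same level; the free energies are for 298.15 K, each molecule taken as an ideal gas at 1 atm.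

In electronic energy the calculation gives 34.0 kcal/mol for the 3,5-difluorophenyl member and 31.8 kcal/mol for the 4-bromophenyl member, a gap of 2.2 kcal/mol with the 4-bromophenyl member as the lower.

The barriers in free energy are 30.6 kcal/mol for the 3,5-difluorophenyl member and 29.3 kcal/mol for the 4-bromophenyl member; the gap is 1.3 kcal/mol, and the lower barrier is the 4-bromophenyl member's.

From electronic energy to free energy the 3,5-difluorophenyl member's barrier moves by -3.4 kcal/mol and the 4-bromophenyl member's by -2.5 kcal/mol; taken as the 4-bromophenyl member's barrier less the 3,5-difluorophenyl member's, the gap is -2.2 kcal/mol in electronic energy and -1.3 kcal/mol in free energy, a move of 0.9 kcal/mol.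

Among 196 counted pairs that 106 reactions of the class form, by size, the median move is 3.1 kcal/mol for a barrier and 0.3 kcal/mol for a gap, and eight gaps of ten move by 0.7 kcal/mol or less; counted over the 151 pairs whose gap is called in electronic energy: the same order in free energy in 142, the other order in none, too close to call in 9; the count holds this pair too.

When a further pair of the class is taken up, the gap in electronic energy carries over to free energy as it is, within 0.7 kcal/mol in eight cases of ten; a single barrier is another matter: its median move, 3.1 kcal/mol, is at least twice the gap's, 0.3 kcal/mol; what is counted is how the change of the kind of energy carries through a pair, not the error of the harmonic treatment.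

For this pair the gap's move is 0.9 kcal/mol: beyond the 0.7 kcal/mol of eight in ten; the 4-bromophenyl member has the lower barrier in electronic energy and in free energy alike: the order holds.

How often such an estimate holds was counted on some computed cases of the class; for further cases it may hold less often.

Outside that comparison, on the same geometries, the more reliable ωB97M-V/def2-TZVP gives electronic barriers of 40.2 kcal/mol for the 3,5-difluorophenyl member and 38.8 kcal/mol for the 4-bromophenyl member.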